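`CC(C)(C)[S@:9](=[O:8])[S:7][CH2:6]c1cccc(Cl)c1`

A tert-butyl group sits on S9, which also carries O8 and is joined to S7, while C6 bears H6 and a meta-chlorophenyl ring in the reaction `CC(C)(C)[S@:9](=[O:8])[S:7][CH2:6]c1cccc(Cl)c1>>CC(C)(C)[S:9][OH:8].Clc1cccc([CH:6]=[S:7])c1`.

The step drawn here, read from left to right, is a syn elimination of a thiosulfinate over five centres, giving a thiocarbonyl compound and a sulfenic acid.

Which bonds have to change? H6-O8 forms, while H6-C6 and S7-S9 break. C6-S7 rises to a double bond and S9-O8 drops to a single bond. The reacting atoms H6, C6, S7, S9 and O8 form a ring of five atoms at the transition state.

What might one foresee from these structures? One would expect the long, weak S7-S9 bond to be stretched past the midpoint of its rupture at the transition state. The forecaster expected the hydrogen transfer to trail that stretching. Judged by bond order, S7-S9 should then stand further along than H6-C6. The weak sulfur-sulfur bond and the conjugated thiocarbonyl product should ease the barrier, while loss of the strong sulfinyl oxygen double bond should raise it.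

How long are the reacting bonds at the top of the path? The path starts with H6-C6 at 1.10 Å at the reactant end of the path and S7-S9 at 2.24 Å. The optimised structure then has H6-O8 at 1.22 Å and H6-C6 at 1.38 Å and S7-S9 at 2.54 Å at the transition state. Around the ring, the same structure has an angle H6-C6-S7-S9 of -2° at the transition state. The blind forecast of 1.35 Å for H6-C6 at the transition state was 0.03 Å too short, which counts as a hit. The forecast of 2.60 Å for S7-S9 was 0.06 Å too long, which counts as a hit.

How far has each bond come? Bond orders are Wiberg bond orders in the IAO basis and charges are IAO charges, at B3LYP-D3(BJ)/def2-SVP. For the moving hydrogen, H6-O8 has covered 54% of the way to its product bond order at the transition state, and H6-C6 has covered 56% of the way to its product bond order. H6-C6 and H6-O8 are about equally far along at the transition state, and along the path H6-C6 and H6-O8 change together. On the sulfur side, S7-S9 has covered 46% of the way to its product bond order at the transition state. The bond order of H6-C6 at the transition state, 0.42, and that of S7-S9, 0.46, are about the same. The blind forecast that S7-S9 would be further along than H6-C6 at the transition state has the numbers leaning against it: they put H6-C6 ahead, though not by enough on every measure for a firm call.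

What of the two ring bonds that change their order? The structure at the top has C6-S7 with a bond order of 1.31 at the transition state and S9-O8 with a bond order of 1.10.

What happens to the charges on S9 and O8? The path starts with S9 with a charge of 0.90 e at the reactant end of the path and O8 with a charge of -0.80 e. Further on stand S9 with a charge of 0.66 e at the transition state and O8 with a charge of -0.65 e.

Where does this point lie between the two ends? On average the three forming and breaking bonds stand at 52% of their change in bond order, and the saddle point is central. The path has a single stage.

How high is the climb? Energies are given in electronic energy at ωB97M-V/def2-TZVP//B3LYP-D3(BJ)/def2-SVP in the gas phase and a barrier is counted from the minimum at the reactant end of the path, unless something else is named. On the geometries optimised at B3LYP-D3(BJ)/def2-SVP, the saddle point's and those of the minima on both sides, the barrier in electronic energy above the minimum at the reactant end of the path in the gas phase comes to 14.8 kcal/mol at B3LYP-D3(BJ)/def2-SVP, 18.9 kcal/mol at B3LYP-D3(BJ)/6-31G(d), 21.2 kcal/mol at B3LYP-D3(BJ)/def2-TZVP, 24.5 kcal/mol at ωB97X-D/def2-TZVP and 24.3 kcal/mol at ωB97M-V/def2-TZVP. The blind forecast of 30.0 kcal/mol for the barrier in electronic energy above the minimum at the reactant end of the path at ωB97M-V/def2-TZVP//B3LYP-D3(BJ)/def2-SVP in the gas phase was 5.7 kcal/mol too high.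

Does a surrounding continuum change the picture? Going from the gas phase to the SMD (solvation model based on density) continuum model of acetonitrile at B3LYP-D3(BJ)/def2-SVP, in electronic energy, moves the barrier, counted from the reactant at its lowest located minimum, by 0.4 kcal/mol: the two values count as about the same.

Where does the step end? The calculation arrives at a reaction energy of 15.2 kcal/mol at ωB97M-V/def2-TZVP//B3LYP-D3(BJ)/def2-SVP in the gas phase, in electronic energy, between the minima at the two ends of the path.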